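A: On the left of `c1cc2c(c([C@H]3[CH2:1][C@H:8]([O:4][C:7](C)=[O:3])CC(=O)O3)c1)cccc2>>[C:7](C)([OH:3])=[O:4].[C@@H]1(c2cccc3ccccc32)OC(C[CH:8]=[CH:1]1)=O`, an acetate group sits on C8 through O4, with C7 as its carbonyl carbon and O3 as its carbonyl oxygen. C1 is the ring carbon next to C8, and it carries H1. The other ring neighbour of C1 bears the naphthyl group and the ring oxygen. The other ring neighbour of C8 is a methylene carbon, and that carbon is bonded to the lactone carbonyl.

B: And the ring itself?

A: It is a six-membered lactone.

B: Which bonds have to change?

A: O3-H1 forms, while O4-C8 and C1-H1 break. C7-O3 becomes single, C7-O4 becomes double, and C8-C1 rises to a double bond.

A: Read left to right, the step is a loss of acetic acid from an acetate.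

B: What would one expect from these structures?

A: The forecaster judged the barrier against simple secondary acetates. It reasoned that the lactone carbonyl and the ring oxygen would withdraw electrons from a cationic C8 and raise the barrier slightly. It thought that preorganisation by the ring would lower the barrier slightly.

B: And the geometry of the saddle point?

A: The forecaster reasoned that O4-C8 cleavage would be the leading change and that this bond would be well stretched. It expected C1-H1 to be stretched less.

B: Now the calculation, please.

A: For the two breaking bonds it has O4-C8 of length 1.45 Å at the path's start and a C1-H1 distance of 1.09 Å at the reactant end. The saddle point has an O3-H1 distance of 1.26 Å and O4-C8 at 1.95 Å and C1-H1 at 1.35 Å. The guess of 2.15 Å for O4-C8 turned out 0.20 Å too long. The forecast of 1.30 Å for C1-H1 ended up 0.05 Å too short. The bond orders are Wiberg's, taken from GFN2-xTB.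

B: What do they read for the three bonds that form or break?

A: The saddle point shows O3-H1 with a bond order of 0.40 at the transition state, O4-C8 with a bond order of 0.34 and C1-H1 with a bond order of 0.42. Around the acetate carbon it shows C7-O3 with a bond order of 1.41 and C7-O4 with a bond order of 1.48. Between the two ring carbons stands C8-C1 with a bond order of 1.35.

B: How high is the step?

A: Numbers mean gas-phase free energy (298 K, 1 atm, low modes treated after Grimme), measured from the minimum on the reactant side. Both energies and geometries were produced by OrbMol v2, a neural network potential. The potential imitates ωB97M-V with def2-TZVPD. A small network taught on like steps at the potential's target DFT level adjusted the electronic energies and left the geometries unchanged. The step has a barrier that comes to 41.0 kcal/mol. The blind guess of 44.0 kcal/mol for the barrier came out 3.0 kcal/mol too high. One starting conformer underlies the barrier.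

B: And the products?

A: For acetic acid and the unsaturated lactone the computation yields a 5.9 kcal/mol reaction energy between the two end minima, where the products remain together as one complex. The thermal terms were taken from the potential without the correction.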